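`C[CH:9]=[N+:7]=[N-:8].C[C:3]1=[CH:1]C1`

Student: How high is the barrier when these two molecules join, and what does the transition state look like?

Tutor: Let me begin with a forecaster who saw only the drawn structures. The forecaster thought at once of a cycloaddition in which both new bonds would close in a single event. It reasoned that a double bond inside a three-membered ring should be an unusually willing partner. The forecaster argued that bending the two alkene carbons toward the bicyclic product would release energy stored in that small ring, so that the addition should be strongly exothermic. The forecaster judged that the methyl group on C3 would get slightly in the way of the new carbon-carbon bond, while the methyl group on C9 should help the diazo carbon engage the alkene. From this it expected a small electronic barrier, and it reasoned that bringing two free molecules into one would push the free energy barrier well above that. On geometry, the forecaster expected the bond from the diazo carbon to be the shorter of the two forming contacts, and it thought the methyl group on C3 would stretch that contact a little. Because both contacts should still be long and the reaction should run strongly downhill, the forecaster concluded that the saddle point would lie early on the path.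

Now the structures themselves, and then the calculation. To fix the names, partner A is `C[CH:9]=[N+:7]=[N-:8]`, which bears N7, N8 and C9, and partner B is `C[C:3]1=[CH:1]C1`, which bears C1 and C3. The whole change is `C[CH:9]=[N+:7]=[N-:8].C[C:3]1=[CH:1]C1>>C[C@H:9]1[N:7]=[N:8][C@H:1]2C[C@@:3]12C`. Two bonds form, C9-C3 and N8-C1, and none breaks. In the product `C[C@H:9]1[N:7]=[N:8][C@H:1]2C[C@:3]21C` the three-membered ring is still there, now sharing an edge with the new ring that holds both nitrogen atoms. At the saddle point the reacting atoms C9, N7, N8, C1 and C3 make up a ring of five atoms, and the path has a single stage.

Start with the carbon-carbon contact. The optimised saddle point has C9-C3 at 2.31 Å at the transition state, on its way to C9-C3 at 1.53 Å at the product end of the path. For this distance, the blind forecast of 2.30 Å for C9-C3 at the transition state came out 0.01 Å too short, which counts as a hit. The nitrogen end comes next: here the structure shows N8-C1 at 2.41 Å, against N8-C1 at 1.46 Å at the product end of the path. The blind forecast of 2.45 Å for N8-C1 at the transition state came out 0.04 Å too long, which counts as a hit.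

How far have the bonds come at that point? A word on terms: by bond order is meant the Wiberg bond order in the IAO basis, by charge the IAO charge, at B3LYP-D3(BJ)/def2-SVP. Counted that way, C9-C3 has made 27% of its change in bond order at the transition state, and N8-C1 has made 22% of its change in bond order. The motion across the saddle point has a single imaginary frequency of 434i cm-1, and the whole rearrangement is given a synchronicity of 0.89 at the transition state. In addition, on average the two forming bonds stand at 24% of their change in bond order at the transition state. As to the position of the saddle point on the path, the blind forecast that the transition state would be early holds: this is an early transition state.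

Then the energies, with the convention stated once: what follows is free energy (harmonic, 1 atm) at B3LYP-D3(BJ)/def2-TZVP on geometries from B3LYP-D3(BJ)/def2-SVP in the gas phase wherever nothing else is named, with each barrier counted from the separated molecules. It helps to take the electronic climb apart, and here the 12.3 kcal/mol of electronic energy to distort partner A, the 7.3 kcal/mol of electronic energy to distort partner B and the electronic interaction energy of -12.6 kcal/mol between them add up to the barrier of 7.0 kcal/mol in electronic energy above the separated molecules at B3LYP-D3(BJ)/def2-SVP in the gas phase. The far side of the path lies at a reaction energy of -34.4 kcal/mol in free energy (harmonic, 1 atm) between the separate, relaxed molecules of the two sides at B3LYP-D3(BJ)/def2-TZVP//B3LYP-D3(BJ)/def2-SVP in the gas phase. Your first question, the height of the climb, is answered by a barrier of 23.5 kcal/mol in free energy (harmonic, 1 atm) above the separated molecules at B3LYP-D3(BJ)/def2-TZVP//B3LYP-D3(BJ)/def2-SVP in the gas phase. Set against that number, the blind forecast of 19.0 kcal/mol for the barrier in free energy (harmonic, 1 atm) above the separated molecules at B3LYP-D3(BJ)/def2-TZVP//B3LYP-D3(BJ)/def2-SVP in the gas phase came out 4.5 kcal/mol too low. For steps of this kind the more reliable ωB97M-V/def2-TZVP puts the reaction energy about 11 kcal/mol lower than B3LYP-D3(BJ)/def2-TZVP does, which would make it about -45 kcal/mol in free energy for this step.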